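Which bonds does the step `COC(=O)[CH-:7][S@@+:6](C)[CH2:1][CH:9]=[CH2:4]>>COC(=O)[C@@H:7]([CH2:4][CH:9]=[CH2:1])[S:6]C` make and break, and what barrier does it carry? C4-C7 has to form and C1-S6 has to break. The step drawn here, read from left to right, is a [2,3]-sigmatropic rearrangement of an allylic sulfonium or ammonium ylide. The reactant is one molecule with two formal charges on neighbouring atoms: a negative charge on C7 and a positive charge on S6, which leave it neutral overall. C7 carries one hydrogen and the methyl ester group, and it is bonded to S6. S6 carries three carbon groups: C7, a methyl group and the methylene carbon C1 of a three-carbon chain. That chain runs from C1 through the methine carbon C9 to the methylene end C4, with C9-C1 drawn as a single bond and C4-C9 as a double bond. The reacting atoms make up an open chain of five, C7, S6, C1, C9 and C4, and the two atoms to be joined, C7 and C4, stand at its two ends. S6 is drawn with a defined configuration. The methyl group on S6 and the ester group keep their bonds in this step. In the same step, C9-C1 rises to a double bond and C4-C9 drops to a single bond. One molecule goes in and one comes out, and the two structures hold the same atoms. The product carries neither formal charge. New in it are the C4-C7 bond, a defined configuration at C7, which now bears hydrogen, the ester group, S6 and C4, a neutral S6 bearing its methyl group and C7, and a methylene end C1 double-bonded to C9. Both barriers are electronic energies in the gas phase, counted from the reactant at its lowest located minimum, on geometries from B3LYP-D3(BJ)/def2-SVP. This step's barrier reads 10.1 kcal/mol at B3LYP-D3(BJ)/def2-SVP and 11.4 kcal/mol at B3LYP-D3(BJ)/def2-TZVP, a move by +1.3 kcal/mol. The class's own record, 31 steps computed alike: a median move of +1.7 kcal/mol, eight of ten from -0.1 kcal/mol to +2.3 kcal/mol: this step lies inside that span. Add the class's median to a barrier at B3LYP-D3(BJ)/def2-SVP: in eight of ten or more of these steps the sum lay within 1.8 kcal/mol of the barrier at B3LYP-D3(BJ)/def2-TZVP; on a next step of the class allow for as much. For this step the sum is 11.8 kcal/mol and the barrier at B3LYP-D3(BJ)/def2-TZVP 11.4 kcal/mol: 0.4 kcal/mol apart, within the allowance; without the median added the miss is 1.3 kcal/mol; this step is one of the 31 steps counted.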